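What goes on in `C[C:3](=[O:8])[N-:5][N+:2]#[C:1]c1ccccc1Cl>>C[c:3]1[o:8][c:1](-c2ccccc2Cl)[n:2][n:5]1`, and how high is its barrier?

One bond has to be made, C1-O8, and three bonds already present change in order: N5-C3, C1-N2 and C3-O8. The step drawn here, read from left to right, is a ring closure of an N-acyl nitrile imine to a 1,3,4-oxadiazole.

Start with the reactant and read along its chain. A methyl group stands on C3, the carbonyl carbon, and C3 carries O8 through a double bond. C3 is also joined to N5, which bears the formal negative charge. N5 is bonded to N2, which bears the formal positive charge, and N2 is triple-bonded to C1. C1 carries a benzene ring with a chlorine on the ring carbon next to the one attached to C1. So the molecule is an open chain of five atoms, O8, C3, N5, N2 and C1, with the two formal charges on neighbouring nitrogens, the carbonyl oxygen at one end and C1 at the other.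

The step joins the two ends of that chain. O8 bonds to C1, and C1-O8 is the new bond. Drawn with localised bonds, C3-O8 drops to a single bond, N5-C3 rises to a double bond, and C1-N2, drawn triple in the reactant, becomes a double bond. The product is neutral and holds a new five-membered ring, in which O8 stands between C3 and C1 and the two nitrogens stand side by side; C3 bears the methyl group and C1 the chlorinated benzene ring.

Counted from the reactant at its lowest located minimum: electronic energies, gas phase, geometries from B3LYP-D3(BJ)/def2-SVP throughout. The barrier of this step: 8.1 kcal/mol at M06-2X/def2-TZVP; 4.8 kcal/mol at ωB97M-V/def2-TZVP; the move, -3.3 kcal/mol. The class's own record, 97 steps computed alike: a median move of -3.2 kcal/mol, eight of ten from -3.4 kcal/mol to -3.1 kcal/mol: this step lies inside that span. In eight of ten or more of these steps the class's median, added to the barrier at M06-2X/def2-TZVP, gave the barrier at ωB97M-V/def2-TZVP to within 0.2 kcal/mol: on a next step of the class computed alike allow for that much. This step's own sum, 4.9 kcal/mol, misses its barrier at ωB97M-V/def2-TZVP by 0.1 kcal/mol: within the allowance; without the median added the miss is 3.3 kcal/mol; this step is one of the 97 steps counted.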